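The forecaster could see the structures of both sides, the bonds that change, the level and the medium. It could see no number of the calculation, neither an energy nor a length nor a bond order. What stood before it was this step: `c1cncc(-c2ccc[c:8]([N:1]=[N+:7]=[N-:5])[n:4]2)c1>>c1cncc(-c2ccc[c:8]3[n:1][n:7][n:5][n:4]23)c1`

As drawn, from left to right, this step is an azide-tetrazole ring closure.

What do the structures show? On the left an azide group hangs on a pyridine ring. N1 is bonded to C8, N7 stands in the middle of the chain, and N5 is its terminal atom. N4 is the ring nitrogen, bonded to C8 on one side and on the other to the ring carbon that carries a second pyridine ring. On the right the open chain is gone and a five-membered ring of four nitrogens and one carbon is fused to the first pyridine ring. The new bond is N4-N5, which joins the ring nitrogen to the end of the azide.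

How high should the climb be? The forecaster pictured N5 swinging toward N4 as the lone pair of the ring nitrogen attacked the end of the azide. It reasoned that no bond would break and that bond orders along the chain would simply shift. It argued that the cost would lie in bending the azide and in disturbing the pyridine ring. The forecaster judged the second pyridine ring to be mildly electron-withdrawing and expected it to raise the barrier a little. The forecaster concluded with a single figure for the barrier.

Where on the path should the transition state stand, and how long should the new bond be there? The forecaster argued that the two sides would lie close in energy. It concluded that the transition state should sit near the middle of the coordinate. The forecaster expected N4-N5 at that point to lie between the open distance and a finished single bond. It guessed one length for it.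

What does the calculation make of the path? It locates a saddle point with a single imaginary frequency of 287i cm-1, and along the path the bonds change in one stage.

How high is the climb? Unless something else is named, an energy here is a free energy (harmonic, 1 atm) at ωB97M-V/def2-TZVP on geometries from B3LYP-D3(BJ)/def2-SVP in the gas phase, and a barrier is counted from the reactant at its lowest located minimum. Keeping the structures of the saddle point and of the minima on both sides as B3LYP-D3(BJ)/def2-SVP gave them, the barrier in free energy (harmonic, 1 atm) above the reactant at its lowest located minimum in the gas phase is 21.8 kcal/mol at B3LYP-D3(BJ)/def2-SVP, 21.9 kcal/mol at M06-2X/6-31G(d), 24.2 kcal/mol at M06-2X/def2-TZVP, 21.7 kcal/mol at ωB97X-D/6-311+G(d,p) and 20.9 kcal/mol at ωB97M-V/def2-TZVP. The blind forecast of 23.0 kcal/mol for the barrier in free energy (harmonic, 1 atm) above the reactant at its lowest located minimum at ωB97M-V/def2-TZVP//B3LYP-D3(BJ)/def2-SVP in the gas phase came out 2.1 kcal/mol too high.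

Do surroundings move that climb? In the calculation, going from the gas phase to the SMD (solvation model based on density) continuum model of toluene at B3LYP-D3(BJ)/def2-SVP, in electronic energy, lowers the barrier, counted from the reactant at its lowest located minimum, by 1.2 kcal/mol. Next, going from the gas phase to the SMD (solvation model based on density) continuum model of acetonitrile at B3LYP-D3(BJ)/def2-SVP, in electronic energy, lowers the barrier, counted from the reactant at its lowest located minimum, by 2.0 kcal/mol.

How do the two sides stand against each other? Their balance comes out as a reaction energy of 0.1 kcal/mol in free energy (harmonic, 1 atm) between the separate, relaxed molecules of the two sides at ωB97M-V/def2-TZVP//B3LYP-D3(BJ)/def2-SVP in the gas phase.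

How long is the new bond at the top of the climb? The product carries N4-N5 at 1.36 Å at the product end of the path, and the optimised saddle point has N4-N5 at 1.97 Å at the transition state. The forecast of 1.95 Å for N4-N5 came out 0.02 Å too short, which counts as a hit.

What has happened to the electrons at that point? The bond orders are of Wiberg's kind, in the IAO basis and the charges are IAO charges, at B3LYP-D3(BJ)/def2-SVP. The ring nitrogen appears as N4 with a charge of -0.33 e at the reactant end of the path and then as N4 with a charge of -0.19 e at the transition state. The end of the azide appears as N5 with a charge of -0.13 e at the reactant end of the path and then as N5 with a charge of -0.09 e at the transition state.

How far have the bonds come? The three changing bonds stand at N4-N5 with a bond order of 0.47, C8-N1 with a bond order of 1.18 and N7-N5 with a bond order of 2.06. Counted as progress, N4-N5 has made 39% of its change in bond order. The blind forecast that the transition state would be central does not hold: the saddle point is early.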